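`CCO[C:7]1=[CH:5][C:6](=O)[C@@H:2]1F>>CCO/[C:7]([CH:5]=[C:6]=O)=[CH:2]/F`

`O=[C:6]1[CH:5]=[C:7](c2ccncc2)[C@@H:2]1F>>O=[C:6]=[CH:5]/[C:7](c1ccncc1)=[CH:2]\F`

Each of the two reactions drawn here, read from left to right, is an electrocyclic ring opening of a cyclobutenone to a vinylketene.

The ethoxy member and the 4-pyridyl member differ in one group, the substituent on C7: the ethoxy member carries an ethoxy group bound through its oxygen, the 4-pyridyl member a 4-pyridyl group bound through a ring carbon. The rest of the two reactants is the same. Each reactant has a four-membered carbon ring of C2, C5, C6 and C7. C6 is the ketone carbon and carries the oxygen outside the ring; C5 carries one hydrogen and is double-bonded to C7; C2 carries fluorine and hydrogen and is singly bonded to C6 and C7. In both reactions one bond breaks, C6-C2, and no new bond forms. C7 holds neither end of that bond; it stands next to C2, one of its two ends. C6-C5 rises to a double bond, and C6 becomes the central carbon of a ketene unit. C7-C2 rises to a double bond, and C5-C7 drops to a single bond. Each product is an open chain: C5 links the ketene unit to C7, and C7 bears the changed group and a double bond to the fluorine-bearing C2.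

One set of geometries, from B3LYP-D3(BJ)/def2-SVP, serves both levels; both members' barriers are counted from the reactant at its lowest located minimum; a gap is called only where it is larger than 1.0 kcal/mol; all barriers here are electronic energies in the gas phase. The ethoxy member's barrier stands at 31.8 kcal/mol and the 4-pyridyl member's at 33.8 kcal/mol at B3LYP-D3(BJ)/def2-SVP, a gap of 2.0 kcal/mol with the ethoxy member as the lower. At ωB97M-V/def2-TZVP the calculation gives 36.1 kcal/mol for the ethoxy member and 36.9 kcal/mol for the 4-pyridyl member; the gap, 0.8 kcal/mol, is too close to call. The ethoxy member's barrier moves by +4.3 kcal/mol from B3LYP-D3(BJ)/def2-SVP to ωB97M-V/def2-TZVP, the 4-pyridyl member's by +3.1 kcal/mol: the gap (the 4-pyridyl member's barrier less the ethoxy member's) goes from +2.0 kcal/mol to +0.8 kcal/mol and so moves by 1.2 kcal/mol. For the 350 pairs counted in this class, which 307 reactions make up, the median size of a barrier's move is 3.1 kcal/mol, that of a gap's move 0.5 kcal/mol; 0.9 kcal/mol or less holds for eight of ten gaps; among the 237 pairs with a called gap at B3LYP-D3(BJ)/def2-SVP the order is the same at ωB97M-V/def2-TZVP for 192, the other way round for none and too close to call for 45; the count holds this pair too. With a further pair of the class in view, the gap at ωB97M-V/def2-TZVP is usually found within 0.9 kcal/mol of the gap at B3LYP-D3(BJ)/def2-SVP; a single barrier is another matter: its median move, 3.1 kcal/mol, is at least twice the gap's, 0.5 kcal/mol; these numbers are on the change of level alone, not on how true either level is. With 1.2 kcal/mol, the move of this pair's gap lies beyond the 0.9 kcal/mol that eight of ten keep; the ethoxy member has the lower barrier at B3LYP-D3(BJ)/def2-SVP; at ωB97M-V/def2-TZVP the two are too close to call.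

How often such an estimate holds was counted on some computed cases of the class; for further cases it may hold less often.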